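Problem. Take the reaction `C[CH2:8][NH:4]N[C:3](=O)[NH:1]O>>C[CH2:8][NH:1]O.O=[C:3]1N[NH:4]1`, in which one open chain gives two products. How high is the barrier, and which of the two new bonds, C8-N1 or N4-C3, is further along at the transition state? The convention for the answer is this: unless something else is named, an energy here is an electronic energy at B3LYP-D3/TZVP in the gas phase, and a barrier is counted from the reactant as the data set optimised it on its own. The energies are the RGD1 data set's own, at B3LYP-D3/TZVP; the set assigned the saddle point to this reaction with a trained classifier and reports no path followed from it at a DFT level; bond orders and charges are ours, at B3LYP-D3(BJ)/def2-SVP on the data set's geometries.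

Solution. Read the reactant `C[CH2:8][NH:4]N[C:3](=O)[NH:1]O` as drawn. The ethyl group hangs by its methylene carbon C8 on N4. N4 is bonded to a second nitrogen, and that nitrogen is bonded to the carbonyl carbon C3. On its other side C3 holds N1, which bears the hydroxyl group. In the products, C8 sits on N1 in `C[CH2:8][NH:1]O`, and N4 is bonded to C3 in `O=[C:3]1N[NH:4]1`, a ring of three atoms made of C3, N4 and the unlabelled nitrogen.

So four bonds change. C8-N1 forms and N4-C3 forms. C8-N4 breaks and N1-C3 breaks. The four reacting atoms C8, N4, C3 and N1 make a ring of four atoms at the transition state: the ethyl group and the carbonyl carbon swap nitrogen partners.

What does this four-membered arrangement look like at the saddle point? The calculation gives lengths of 2.25 Å for C8-N1 and 1.49 Å for N4-C3 and 2.27 Å for C8-N4 and 1.51 Å for N1-C3 at the transition state.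

How much bonding lies behind these distances? A word on terms: by bond order is meant the Wiberg bond order in the IAO basis, by charge the IAO charge, at B3LYP-D3(BJ)/def2-SVP on the data set's geometries. For the two new bonds, the calculation finds that the bond order of N4-C3 at the transition state, 0.78, is larger than that of C8-N1, 0.35. For the two old bonds, the bond order of C8-N4 at the transition state, 0.33, is smaller than that of N1-C3, 0.83.

How far has each new bond come, counted against its own whole change between reactant and product? The calculation finds that C8-N1 stands at 35% of its change in bond order at the transition state, and N4-C3 stands at 75% of its change in bond order. That decides the second part of the problem: at the transition state, N4-C3 is further along than C8-N1.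

How evenly do the four changes share the work? The calculation gives a synchronicity of 0.74 at the transition state, and the four forming and breaking bonds have made 50% of their change in bond order on average at the transition state.

Now the height. For the forward direction the calculation gives a 107.8 kcal/mol barrier in electronic energy at B3LYP-D3/TZVP in the gas phase (above the reactant as the data set optimised it on its own). What does the product side cost against the reactant? The calculation gives a reaction energy of 54.7 kcal/mol in electronic energy at B3LYP-D3/TZVP in the gas phase (between the molecules of the two sides, each as the data set optimised it on its own). And for the way back, the two products recombining, it gives a 53.1 kcal/mol reverse barrier in electronic energy at B3LYP-D3/TZVP in the gas phase (above the separate products, each as the data set optimised it on its own).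

Answer: a barrier of 107.8 kcal/mol in electronic energy at B3LYP-D3/TZVP in the gas phase (above the reactant as the data set optimised it on its own); N4-C3 further along than C8-N1 at the transition state.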